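The forecaster had the structures, the bonds that change, the level and the medium in front of it, and it had no number of the calculation: no energy, no length, no charge. The reaction as drawn is `[H]/N=[C:8](\C)[N+:9]([O-:1])=[CH2:6].C=[CH2:4]>>[OH:1][N:9]=[CH2:6].[H]/N=[C:8](\C)[CH:4]=C`. Here partner A is `[H]/N=[C:8](\C)[N+:9](=[CH2:6])[O-:1]`, which bears O1, C6, C8 and N9, and partner B is `C=[CH2:4]`, which bears H4 and C4. In partner A, N9 carries the formal positive charge and O1 the formal negative charge. N9 is double-bonded to C6 and single-bonded to O1 and C8, and C8 bears a methyl group and an imino group. Partner B is two carbons joined by a double bond, and C4 is one of them. On the product side the former H4 stands on O1 and C4 stands on C8. So C8-C4 and O1-H4 form, while C8-N9 and C4-H4 break.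

The forecaster mistakenly pictured a group transfer of the ene type, whereas the drawn step exchanges only σ bonds and shifts no double bond. The forecaster reasoned that the vinylic carbon-hydrogen bond of an unactivated alkene would be strong and costly to stretch. From that ene picture, the forecaster expected a barrier typical of ene reactions between unactivated partners. The carbon-nitrogen bond that must break as well should push that barrier upward. The hydrogen should stand roughly midway on its way from carbon to oxygen. C4-H4 would be stretched well beyond its normal length. The forecaster reasoned that O1-H4 would be somewhat longer than a full bond yet shorter than C4-H4 because an oxygen-hydrogen bond should be shorter. The forecaster judged the step exothermic and the bond changes balanced. The forecaster concluded that the transition state should be central.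

One convention comes in here: the level is ωB97M-V/def2-TZVP//B3LYP-D3(BJ)/def2-SVP in the gas phase and the energies are given in electronic energy, unless something else is named; a barrier is counted from the complex of the two partners. The calculation gives a 55.4 kcal/mol barrier in electronic energy above the complex of the two partners at ωB97M-V/def2-TZVP//B3LYP-D3(BJ)/def2-SVP in the gas phase. The blind forecast of 44.0 kcal/mol for the barrier in electronic energy above the complex of the two partners at ωB97M-V/def2-TZVP//B3LYP-D3(BJ)/def2-SVP in the gas phase lies 11.4 kcal/mol under the calculated value. The balance of the whole step is a reaction energy of -15.1 kcal/mol in electronic energy between the minima at the two ends of the path at ωB97M-V/def2-TZVP//B3LYP-D3(BJ)/def2-SVP in the gas phase.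

Next comes the geometry of the crossing. The path runs in one stage, and its saddle point carries a single imaginary frequency of 1038i cm-1. Of the stretching of the four forming and breaking bonds in the imaginary mode, C4-H4 makes up 56%, and of the stretching of the four forming and breaking bonds in the imaginary mode, O1-H4 makes up 42%. The bond that gives up the hydrogen opens the path with C4-H4 measuring 1.10 Å at the reactant end of the path and arrives at C4-H4 measuring 1.44 Å at the transition state. The forecast of 1.38 Å for C4-H4 is 0.06 Å shorter than the calculated value and counts as a hit. On the oxygen side the path ends with O1-H4 measuring 0.97 Å at the product end of the path, and the saddle point holds O1-H4 measuring 1.17 Å at the transition state. The forecast of 1.22 Å for O1-H4 is 0.05 Å longer than the calculated value and counts as a hit. Between the heavy atoms, the optimised structure has C8-C4 measuring 1.91 Å and C8-N9 measuring 1.58 Å.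

Lengths alone leave open how far each bond has come. Bond orders are Wiberg bond orders in the IAO basis and charges are IAO charges, at B3LYP-D3(BJ)/def2-SVP. The bond order of C8-C4 at the transition state, 0.51, and that of O1-H4, 0.49, are about the same, and the bond order of C4-H4 at the transition state, 0.35, is smaller than that of C8-N9, 0.74. The calculation also assigns C6-N9 with a bond order of 1.75 at the transition state. The hydrogen in transit carries a charge of 0.15 e on H4 at the reactant end of the path and a charge of 0.29 e on H4 at the transition state. Its new partner carries a charge of -0.51 e on O1 at the reactant end of the path and a charge of -0.40 e on O1 at the transition state. Between the two molecules, partner B has given up 0.09 e of charge at the transition state, and partner A has taken up 0.09 e of charge at the transition state. The frontier levels of the two partners give a further measure: the gap from the HOMO of partner A to the LUMO of partner B at B3LYP-D3(BJ)/def2-SVP, 6.3 eV, is larger than the gap from the HOMO of partner B to the LUMO of partner A at B3LYP-D3(BJ)/def2-SVP, 5.7 eV.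

There remains the position of the transition state along the path. C4-H4 has made 64% of its change in bond order at the transition state, and O1-H4 has made 59% of its change in bond order. C8-C4 has made 50% of its change in bond order, and C8-N9 has made 16% of its change in bond order. Along the path C4-H4 and O1-H4 change together, and along the path C8-N9 lags behind C4-H4. The four forming and breaking bonds have made 47% of their change in bond order on average at the transition state. The blind forecast that the transition state would be central holds: the transition state is central.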